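I start with what is drawn. The two molecules are `C[n:3]1[n:7][n:6][c:4](CC(F)F)[n:5]1` and `CCCC[c:4]1[n:6][n:7][n:3](C)[n:5]1`. Each is a five-membered ring of four nitrogens and one carbon. A methyl group sits on N3 in both. C4 carries a methylene carbon in both. That methylene bears the difluoromethyl group in one member and the propyl group in the other. The varied group stands on the atom next to C4, a reacting atom.

Now the bonds. C4-N6 and N3-N7 break. Dinitrogen leaves with N6 and N7. The open chain left from the difluoromethyl member is `C[N-][N+]#CCC(F)F`.

What would the change do? The forecaster reasoned that the difluoromethyl group would draw electron density out of the methylene and out of C4. It reasoned that C4-N6 would weaken in the reactant. It expected that pull to stabilize the charge developing at C4 and to ease the fragmentation. The propyl group should give no comparable help. The forecaster concluded that the difluoromethyl member would have the lower barrier. The forecaster guessed a size for the gap as well.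

Unless something else is named, an energy here is an electronic energy at ωB97M-V/def2-TZVP on geometries from B3LYP-D3(BJ)/def2-SVP in the gas phase, and a barrier is counted from the reactant at its lowest located minimum. The blind forecast that the difluoromethyl member would have the lower barrier does not hold: the barrier in electronic energy above the reactant at its lowest located minimum at ωB97M-V/def2-TZVP//B3LYP-D3(BJ)/def2-SVP in the gas phase for the difluoromethyl member, 52.8 kcal/mol, is higher than that for the propyl member, 50.9 kcal/mol. On the size of the difference, the blind forecast of 1.0 kcal/mol for the gap by which the difluoromethyl member would lie below the other, both barriers taken in electronic energy above the reactant at its lowest located minimum at ωB97M-V/def2-TZVP//B3LYP-D3(BJ)/def2-SVP in the gas phase, came out 2.9 kcal/mol too large. Going from the propyl member to the difluoromethyl member, the barrier in electronic energy above the reactant at its lowest located minimum at ωB97M-V/def2-TZVP//B3LYP-D3(BJ)/def2-SVP in the gas phase of the difluoromethyl member lies 1.9 kcal/mol above that of the propyl member.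

Now the transition states. By bond order is meant the Wiberg bond order in the IAO basis, by charge the IAO charge, at B3LYP-D3(BJ)/def2-SVP. I begin at C4, the reacting atom next to the change. The bond to ask about there is C4-N6. The saddle point of the difluoromethyl member shows 1.81 Å for C4-N6 and 2.17 Å for N3-N7 at the transition state of the difluoromethyl member. The saddle point of the propyl member shows 1.81 Å for C4-N6 and 2.13 Å for N3-N7 at the transition state of the propyl member. For these optimised structures, the two members are about the same in the C4-N6 distance, the charge on N3, the charge on N7 and the charge on N6, all at the transition state.

I move on to N3-N7, the other breaking bond. The calculation sets the two members side by side here: N3-N7 at the transition state of the propyl member, 2.13 Å, is shorter than that bond at the transition state of the difluoromethyl member, 2.17 Å. I return to C4 and read its charge. The charge on C4 at the transition state of the difluoromethyl member, 0.07 e, is more negative than that at the transition state of the propyl member, 0.10 e.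

Where does each saddle point sit on the path? The transition state is late in both members. Where does the step end? The reaction energy in electronic energy between the separate, relaxed molecules of the two sides at ωB97M-V/def2-TZVP//B3LYP-D3(BJ)/def2-SVP in the gas phase for the propyl member, 28.0 kcal/mol, and that for the difluoromethyl member, 28.7 kcal/mol, are about the same. One pair of barriers remains: the barrier in electronic energy above the reactant at its lowest located minimum at B3LYP-D3(BJ)/def2-SVP in the gas phase for the difluoromethyl member, 45.6 kcal/mol, is higher than that for the propyl member, 44.0 kcal/mol.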